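`C/[N+:4]([O-:7])=[CH:9]/c1ccccc1Cl.FC(F)(F)[C:5]#[C:6]C(F)(F)F`

The ring of five atoms in which the bonds change is made up of O7, N4, C9, C5 and C6, and the labels in `C/[N+:4]([O-:7])=[CH:9]/c1ccccc1Cl.FC(F)(F)[C:5]#[C:6]C(F)(F)F>>C[N:4]1[O:7][C:6](C(F)(F)F)=[C:5](C(F)(F)F)[C@H:9]1c1ccccc1Cl` show where each one starts. As drawn, from left to right, this step is a 1,3-dipolar cycloaddition of a nitrone to an alkyne. In the first molecule, N4 stands between O7 and C9; it carries a methyl group, and C9 bears the chlorinated phenyl ring. In the second, the alkyne carbons C5 and C6 each carry a trifluoromethyl group. Two bonds form, C9-C5 and O7-C6. C9-N4 drops to a single bond, and C5-C6, a triple bond as drawn, is a double bond in the product.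

How high is the pass that leads to this ring? A synthetic chemist asks for one figure, yet one saddle point offers several, all correct. Which kind of energy stands behind each of them?

Here the level is ωB97M-V/def2-TZVP//B3LYP-D3(BJ)/def2-SVP in the gas phase, energies are told in electronic energy and a barrier is measured from the separated molecules, save where something else is named. Start with the bare figure: the calculation gives a 3.6 kcal/mol barrier at ωB97M-V/def2-TZVP//B3LYP-D3(BJ)/def2-SVP in the gas phase, in electronic energy, above the separated molecules. Counting zero-point energy brings us to a 4.3 kcal/mol barrier at ωB97M-V/def2-TZVP//B3LYP-D3(BJ)/def2-SVP in the gas phase, in electronic energy with zero-point energy, above the separated molecules. Enthalpy is the next kind to look at, and here the saddle point stands at a 4.0 kcal/mol barrier at ωB97M-V/def2-TZVP//B3LYP-D3(BJ)/def2-SVP in the gas phase, in enthalpy, above the separated molecules.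

What happens on the step to free energy? Going from electronic energy to free energy (harmonic, 1 atm) at B3LYP-D3(BJ)/def2-SVP in the gas phase raises the barrier, counted from the separated molecules, by 14.3 kcal/mol. In that kind of energy the saddle point stands at a 17.9 kcal/mol barrier at ωB97M-V/def2-TZVP//B3LYP-D3(BJ)/def2-SVP in the gas phase, in free energy (harmonic, 1 atm), above the separated molecules. With the low modes handled after Grimme, the figure is an 18.7 kcal/mol barrier at ωB97M-V/def2-TZVP//B3LYP-D3(BJ)/def2-SVP in the gas phase, in free energy (low modes after Grimme, 1 atm), above the separated molecules.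

The last choice is the standard state. The standard state is the agreed concentration of each species to which a free energy refers; for molecules in a solvent, that concentration is a molar one. With the harmonic treatment in that state, the calculation arrives at a 16.0 kcal/mol barrier at ωB97M-V/def2-TZVP//B3LYP-D3(BJ)/def2-SVP in the gas phase, in free energy (harmonic, 1 M), above the separated molecules. The low-mode treatment in the same state goes with a 16.8 kcal/mol barrier at ωB97M-V/def2-TZVP//B3LYP-D3(BJ)/def2-SVP in the gas phase, in free energy (low modes after Grimme, 1 M), above the separated molecules.

Where does the step lead? It ends in `C[N:4]1[O:7][C:6](C(F)(F)F)=[C:5](C(F)(F)F)[C@H:9]1c1ccccc1Cl`, where O7, N4, C9, C5 and C6 are all ring atoms. The step shows a -40.6 kcal/mol reaction energy at B3LYP-D3(BJ)/def2-SVP in the gas phase, in electronic energy, between the minima at the two ends of the path. It also carries a -47.1 kcal/mol reaction energy at ωB97M-V/def2-TZVP//B3LYP-D3(BJ)/def2-SVP in the gas phase, in electronic energy, between the minima at the two ends of the path.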